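`CC(C)C[C:4]1=[CH:1][O:9][C:5]1(C)C>>CC(C)C[C:4]([CH:1]=[O:9])=[C:5](C)C`

`CCC(=O)[C:4]1=[CH:1][O:9][C:5]1(C)C>>CCC(=O)[C:4]([CH:1]=[O:9])=[C:5](C)C`

As drawn, from left to right, either reaction is a four-electron ring opening of a 2H-oxete.

The isobutyl member and the propanoyl member differ at one position: the group on C4. One carries an isobutyl chain there, the other a propanoyl group, a ketone carbonyl with an ethyl chain. Everything else in the two starting molecules is the same. Each is a cyclic ether with a carbon-carbon double bond, and its four-membered ring holds one oxygen and three carbons. Going round the ring by label, C1 carries one hydrogen, is double-bonded to C4 and is single-bonded to O9; O9 is bonded to C5, and C5 closes back onto C4. C5 also carries two methyl groups.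

In both reactions O9-C5 breaks and the ring opens. O9-C1 rises to a double bond, C4-C5 rises to a double bond, and C1-C4 drops to a single bond. The changed group sits on C4, an atom that keeps its three neighbours and is bonded directly to C5, the carbon that loses O9. Each product is an open-chain aldehyde: C1 is the aldehyde carbon, attached to C4, and C4 is double-bonded to C5, which keeps its two methyl groups. The product of the isobutyl member has the isobutyl chain on C4; the product of the propanoyl member has the ketone there and so holds two carbonyl groups.

The energies in both media rest on the geometries optimised in the gas phase; electronic energy and the level B3LYP-D3(BJ)/def2-SVP apply to every barrier here; no lower barrier is named where the two lie within 1.0 kcal/mol; both members' barriers are counted from the reactant at its lowest located minimum.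

In the gas phase the calculation gives 25.8 kcal/mol for the isobutyl member and 19.7 kcal/mol for the propanoyl member; the gap is 6.1 kcal/mol, and the lower barrier is the propanoyl member's.

The isobutyl member's barrier stands at 23.6 kcal/mol and the propanoyl member's at 17.9 kcal/mol in a conductor-like polarizable continuum model of acetonitrile: the propanoyl member has the lower barrier, by 5.7 kcal/mol.

Going from the gas phase to the conductor-like model of acetonitrile, the barrier of the isobutyl member moves by -2.2 kcal/mol, that of the propanoyl member by -1.8 kcal/mol; the gap between the two, counted as the propanoyl member's barrier less the isobutyl member's, changes from -6.1 kcal/mol to -5.7 kcal/mol, by 0.4 kcal/mol.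

With 368 pairs of 264 reactions of this class counted, a gap moves by 0.4 kcal/mol in the median where a barrier moves by 1.8 kcal/mol (sizes alone), and by 0.9 kcal/mol or less in eight pairs of ten; among the 296 pairs with a called gap in the gas phase the order is the same in the conductor-like model of acetonitrile for 287, the other way round for none and too close to call for 9; this pair is among those counted.

With a further pair of the class in view, carry the gap over from the gas phase to the conductor-like model of acetonitrile unchanged and allow 0.9 kcal/mol, which covers eight cases of ten; a single barrier is another matter: its median move, 1.8 kcal/mol, is at least twice the gap's, 0.4 kcal/mol; what is counted is what the change of medium does to a pair's gap, not the error of the continuum model.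

For this pair the gap's move is 0.4 kcal/mol: within the 0.9 kcal/mol that covers eight cases of ten; the order of the two holds, with the propanoyl member the lower in the gas phase as in the conductor-like model of acetonitrile.

How often such an estimate holds was counted on some computed cases of the class; for further cases it may hold less often.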